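`Fc1ccc([NH2+:7][BH3-:9])cc1.C[N:2]=[CH2:8]>>Fc1ccc([NH:7][BH2:9])cc1.C[NH:2][CH3:8]`

`CCC[NH2+:7][BH3-:9].C[N:2]=[CH2:8]>>CCC[NH:7][BH2:9].C[NH:2][CH3:8]`

Each of the two reactions drawn here, read from left to right, is a transfer of two hydrogens from an amine borane to an imine.

The one change between the two drawings is the group on N7: the 4-fluorophenyl member has a benzene ring there, with fluorine para to N7, and the propyl member has a straight chain of three carbons. In both, that group is bonded directly to N7, a reacting atom, and N7 is bonded to B9. Each amine borane has two hydrogens on N7, one of them H7, and three on B9, one of them H9. As drawn, N7 carries a formal plus charge and B9 a formal minus charge. The partner in both reactions is the same imine, with a methyl group on N2 and a double bond from N2 to the methylene carbon C8. In both reactions H7-N7 and B9-H9 break, while H7-N2 and H9-C8 form, and C8-N2 drops to a single bond. The products are dimethylamine, in which N2 holds the former H7 and C8 has become a methyl group, and a neutral aminoborane, which keeps the varied group and one hydrogen on N7 and two hydrogens on B9.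

Both levels use one set of geometries, optimised at B3LYP-D3(BJ)/def2-SVP; the kind of energy and the medium stay the same throughout: electronic energy, in the gas phase; the two barriers have the same kind of zero: the separated molecules; gaps of 1.0 kcal/mol or less are left uncalled.

At M06-2X/def2-TZVP one finds a barrier of 9.0 kcal/mol for the 4-fluorophenyl member and of 12.8 kcal/mol for the propyl member; the 4-fluorophenyl member's is the lower by 3.8 kcal/mol.

At ωB97M-V/def2-TZVP the barrier is 9.5 kcal/mol for the 4-fluorophenyl member and 14.4 kcal/mol for the propyl member: the two lie 4.9 kcal/mol apart, and the 4-fluorophenyl member has the lower barrier.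

Going from M06-2X/def2-TZVP to ωB97M-V/def2-TZVP, the barrier of the 4-fluorophenyl member moves by +0.5 kcal/mol, that of the propyl member by +1.6 kcal/mol; the propyl member's barrier less the 4-fluorophenyl member's makes a gap of +3.8 kcal/mol before the change and of +4.9 kcal/mol after, a move of 1.1 kcal/mol.

Over 148 counted pairs, made of 122 reactions of this class, by size, the median move is 1.8 kcal/mol for a barrier and 0.3 kcal/mol for a gap, and eight gaps of ten move by 0.6 kcal/mol or less; counted over the 90 pairs whose gap is called at M06-2X/def2-TZVP: the same order at ωB97M-V/def2-TZVP in 80, the other order in none, too close to call in 10; this pair is one of those counted.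

If a further pair of this class is in question, the gap at ωB97M-V/def2-TZVP is usually found within 0.6 kcal/mol of the gap at M06-2X/def2-TZVP; the barriers themselves move at least twice as far: 1.8 kcal/mol in the median against 0.3 kcal/mol; how true either level is lies outside these numbers.

This pair's own move of the gap, 1.1 kcal/mol, lies beyond the 0.6 kcal/mol that covers eight cases of ten; the order of the two holds, with the 4-fluorophenyl member the lower at M06-2X/def2-TZVP as at ωB97M-V/def2-TZVP.

How often such an estimate holds was counted on some computed cases of the class; for further cases it may hold less often.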